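What does the path look like when the ring nitrogen of this molecule takes up the ethyl group from its bromide partner?

Let us begin with what the drawing itself tells us, before any calculation comes in. The first partner is `CC(=O)c1cc[n:6]cc1`. Its ring is six-membered, with one nitrogen and five carbons. That nitrogen is N6. It carries no hydrogen and no substituent; a ring carbon stands on either side of it, and the ring carbon opposite it bears an acetyl group. The second partner is `C[CH2:3][Br:7]`. Here C3 is a methylene carbon with a methyl group on one side and Br7 on the other, and two hydrogens besides. The reaction as drawn is `CC(=O)c1cc[n:6]cc1.C[CH2:3][Br:7]>>CC(=O)c1cc[n+:6]([CH2:3]C)cc1.[Br-:7]`. The step drawn here, read from left to right, is a Menshutkin-type alkylation of an azine at nitrogen by an alkyl halide. On the right-hand side N6 carries C3 and a formal positive charge, while Br7 stands alone with a formal negative charge. Count what differs between the two sides: one bond forms, N6-C3, and one bond breaks, C3-Br7. The acetyl group and the methyl group are drawn the same on both sides.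

What the drawing leaves open are two things: the place of the transition state on the path and the height of the barrier. For those we turn to the calculation, and two conventions come with it. Unless something else is named, an energy here is an electronic energy at B3LYP-D3(BJ)/ma-def2-SVP (with p functions on hydrogen) in a conductor-like polarizable continuum model of acetonitrile, and a barrier is counted from the complex of the two partners; the geometries were optimised in that medium too. By bond order is meant the Wiberg bond order in the IAO basis, by charge the IAO charge.

The path runs in one stage. Follow it from the reactant end, and watch two bonds, N6-C3 and C3-Br7, each with its length and its bond order. 26% into the stretch of the path in which the bonds change, the electronic energy at B3LYP-D3(BJ)/ma-def2-SVP (with p functions on hydrogen) in a conductor-like polarizable continuum model of acetonitrile stands at 11.5 kcal/mol above the complex of the two partners; N6-C3 is 2.40 Å long (bond order 0.13), C3-Br7 is 2.32 Å long (0.69).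

Where does the transition state lie? The transition state lies at 44% of the stretch of the path in which the bonds change. How high does it stand? The calculation gives a barrier of 14.0 kcal/mol in electronic energy above the complex of the two partners at B3LYP-D3(BJ)/ma-def2-SVP (with p functions on hydrogen) in a conductor-like polarizable continuum model of acetonitrile. Beside it stands a barrier of 19.2 kcal/mol in electronic energy above the complex of the two partners at ωB97M-V/def2-TZVP//B3LYP-D3(BJ)/ma-def2-SVP (with p functions on hydrogen) in a conductor-like polarizable continuum model of acetonitrile. How far have the bond changes come there? Judged by how far the bond changes have come at the transition state, 41% on average (under 40% early, over 60% late), the transition state is central; the per cent of the stretch says where it lies on the way, which is another measure.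

Now go on past the transition state and take the same two pairs of atoms, N6 with C3 and C3 with Br7, once again. 99% into the stretch of the path in which the bonds change, the electronic energy at B3LYP-D3(BJ)/ma-def2-SVP (with p functions on hydrogen) in a conductor-like polarizable continuum model of acetonitrile stands at 9.0 kcal/mol below the complex of the two partners; N6-C3 is 1.62 Å long (bond order 0.86), C3-Br7 is 3.03 Å long (0.04). At 99% of that stretch the path is not yet at its end: the energy there lies 15.1 kcal/mol above the minimum at the product end of the path. The step has a reaction energy in electronic energy between the minima at the two ends of the path at B3LYP-D3(BJ)/ma-def2-SVP (with p functions on hydrogen) in a conductor-like polarizable continuum model of acetonitrile that comes to -24.1 kcal/mol.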